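A: Start at the reactant end of the path, with the step written out in full: `COC(=O)[C:11]1=[CH:6][C@@H:3]2[O:5][C:4](=O)[C@H:1]1[CH:9]=[C:10]2CO>>COC(=O)[c:11]1[cH:6][cH:3][c:10](CO)[cH:9][cH:1]1.O=[C:4]=[O:5]`.
B: Walk me through the left side. What is joined to what?
A: C1 and C3 are bridgeheads, each carrying one hydrogen. Three bridges of two atoms run between them. One bridge is C11 and C6, joined by a double bond, with the ester group on C11, the carbon next to C1. The second is C9 and C10, also joined by a double bond, with the hydroxymethyl group on C10, the carbon next to C3. The third is C4 and O5: C4 is bonded to C1 and carries a carbonyl oxygen, and O5 is bonded to C3.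
B: And what does that make the step?
A: The step drawn here, read from left to right, is a retro-Diels-Alder loss of carbon dioxide from the bicyclic adduct of a 2-pyrone and an alkyne.
B: Which bonds break?
A: Two of them: C1-C4 and C3-O5. The pair C4 and O5 leaves with the carbonyl oxygen as `O=[C:4]=[O:5]`. What stays is `COC(=O)[c:11]1[cH:6][cH:3][c:10](CO)[cH:9][cH:1]1`, a single ring through C1, C11, C6, C3, C10 and C9. The ester group remains on C11 and the hydroxymethyl group on C10.
B: On what terms do we read the numbers?
A: For the energies, the level is B3LYP-D3(BJ)/def2-SVP in the gas phase and the energies are given in electronic energy, unless something else is named; a barrier is counted from the minimum at the reactant end of the path. For the bonds, the bond orders are of Wiberg's kind, in the IAO basis and the charges are IAO charges.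
B: Then take C1-C4 and C3-O5 on the climb. What lengths and orders do they have partway up?
A: At 23% of the stretch of the path in which the bonds change the electronic energy at B3LYP-D3(BJ)/def2-SVP in the gas phase is 13.0 kcal/mol above the minimum at the reactant end of the path, with C1-C4 at 1.66 Å (bond order 0.77), C3-O5 at 1.81 Å (0.61).
B: Where does the transition state lie?
A: The transition state lies at 35% of the stretch of the path in which the bonds change. The calculation gives a 15.1 kcal/mol barrier in electronic energy above the minimum at the reactant end of the path at B3LYP-D3(BJ)/def2-SVP in the gas phase. Next to it stands a 20.2 kcal/mol barrier in electronic energy above the minimum at the reactant end of the path at ωB97M-V/def2-TZVP//B3LYP-D3(BJ)/def2-SVP in the gas phase.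
B: Do the two bonds change together or one after the other?
A: Along the path C3-O5 changes before C1-C4. The path runs in one stage.
B: At what point does each reach the midpoint of its change?
A: C3-O5 reaches half of its change at 36% of the stretch of the path in which the bonds change, and C1-C4 reaches half of its change at 51% of that stretch.
B: Now C3-O5 and C1-C4 on the far side of the transition state. Where do they stand there?
A: At 75% of the stretch of the path in which the bonds change the electronic energy at B3LYP-D3(BJ)/def2-SVP in the gas phase is 6.1 kcal/mol below the minimum at the reactant end of the path, with C1-C4 at 2.13 Å (bond order 0.20), C3-O5 at 2.22 Å (0.07). The point at 75% of that stretch is not the path's end: its energy stands 48.3 kcal/mol above the minimum at the product end of the path. Overall the step has a reaction energy in electronic energy between the minima at the two ends of the path at B3LYP-D3(BJ)/def2-SVP in the gas phase that comes to -54.4 kcal/mol.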